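`CO[C:1]([C:3](C)=[CH2:4])=[CH2:2].FC(F)C[CH:6]=[O:9]`

What does trading the methoxy group on C1 for an ethyl group do to this ring closure?

I start from the methoxy member, drawn as `CO[C:1]([C:3](C)=[CH2:4])=[CH2:2].FC(F)C[CH:6]=[O:9]>>CO[C:1]1=[C:3](C)[CH2:4][C@H:6](CC(F)F)[O:9][CH2:2]1`. The diene is `C=C(C)C(=C)OC` and the aldehyde is `O=CCC(F)F`. The ethyl member starts from the diene `C=C(C)C(=C)CC` and the same aldehyde. That is the one change.

I read the drawing now. C4-C6 forms and C2-O9 forms. The new ring has six atoms: C1, C3, C4, C6, O9 and C2. C6-O9 drops to a single bond. C1-C2 and C3-C4 drop to single bonds, and C3-C1 rises to a double bond. C1 is in neither new bond. It is bonded directly to C2, the carbon that takes the oxygen. The varied group sits one atom from a new bond.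

Two things are open. How high is each barrier? Which new bond answers the change on C1: C2-O9 next door, or C4-C6 at the other end of the diene?

Energies come first, and I fix their ground: energies are given in electronic energy at ωB97M-V/def2-TZVP//B3LYP-D3(BJ)/def2-SVP in the gas phase and a barrier is counted from the separated molecules, unless something else is named. In the calculation, from the methoxy member to the ethyl member the barrier in electronic energy above the separated molecules at ωB97M-V/def2-TZVP//B3LYP-D3(BJ)/def2-SVP in the gas phase goes down by 3.0 kcal/mol, from 26.8 kcal/mol to 23.8 kcal/mol.

I commit to the bonds next. I look at each transition state in turn. C2 is the neighbour of C1. I take C2-O9 now. C2-O9 at the transition state of the methoxy member, 2.15 Å, is longer than that bond at the transition state of the ethyl member, 2.09 Å. Now the other new bond, C4-C6. C4-C6 at the transition state of the methoxy member, 1.93 Å, is shorter than that bond at the transition state of the ethyl member, 2.01 Å.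

I leave lengths and turn to progress, and I fix the scale: the bond orders are of Wiberg's kind, in the IAO basis, at B3LYP-D3(BJ)/def2-SVP. Which bond has come further in each member? At the transition state of the methoxy member, C4-C6 is further along than C2-O9. C4-C6 is further along than C2-O9 at the transition state of the ethyl member. How evenly do the two bonds change across the pair? The two members are about the same in the share of its change in bond order that C4-C6 has made and the share of its change in bond order that C2-O9 has made, all at the transition state. Where on the path does the saddle point sit? The transition state is central in both members.

Where does each step end? The reaction energy in electronic energy between the separate, relaxed molecules of the two sides at ωB97M-V/def2-TZVP//B3LYP-D3(BJ)/def2-SVP in the gas phase for the ethyl member, -31.0 kcal/mol, is lower than that for the methoxy member, -26.2 kcal/mol.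

Now the barriers again, from the method behind the geometries. The barrier in electronic energy above the separated molecules at B3LYP-D3(BJ)/def2-SVP in the gas phase for the ethyl member, 15.8 kcal/mol, is lower than that for the methoxy member, 18.9 kcal/mol.

Does the barrier go with the C4-C6 distance at the transition state?

In this pair the lower barrier in electronic energy above the separated molecules at ωB97M-V/def2-TZVP//B3LYP-D3(BJ)/def2-SVP in the gas phase goes with the longer C4-C6 distance at the transition state.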